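In `CC(C)(C)[CH2:8][C:7]Cl>>CC(C)(C)/[CH:8]=[CH:7]\Cl`, the bond H8-C8 has to break and the bond H8-C7 has to form. H8 starts on C8, which carries the tert-butyl group, and ends on C7, which carries the chlorine. In the reactant, C7 is bound only to C8 and the chlorine. In the product it holds H8 as well, and C8-C7 rises to a double bond.

The step drawn here, read from left to right, is a 1,2-shift of hydrogen in a singlet carbene.

Let us write the height of this step on the board, and at once we have to ask which height we mean. How high is the saddle point over the reactant? Does the figure stay put when we leave the bare electronic energy? And where does the step lead?

Before we write a figure, we fix our convention: energies are given in electronic energy at ωB97M-V/def2-TZVP//B3LYP-D3(BJ)/def2-SVP in the gas phase and a barrier is counted from the reactant at its lowest located minimum, unless something else is named. With that agreed, the step faces a 7.8 kcal/mol barrier above the reactant at its lowest located minimum, in electronic energy at ωB97M-V/def2-TZVP//B3LYP-D3(BJ)/def2-SVP in the gas phase.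

We start down the column with the zero-point energy. Our board now carries a 6.3 kcal/mol barrier above the reactant at its lowest located minimum, in electronic energy with zero-point energy at ωB97M-V/def2-TZVP//B3LYP-D3(BJ)/def2-SVP in the gas phase. A check on the geometry method belongs beside it. At B3LYP-D3(BJ)/def2-SVP in the gas phase, electronic energy with zero-point energy in place of electronic energy lowers the barrier, counted from the reactant at its lowest located minimum, by 1.5 kcal/mol.

Enthalpy is the next entry. There the step shows a 5.9 kcal/mol barrier above the reactant at its lowest located minimum, in enthalpy at ωB97M-V/def2-TZVP//B3LYP-D3(BJ)/def2-SVP in the gas phase.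

We take free energy next, with the harmonic treatment and a standard pressure. The step there faces a 7.0 kcal/mol barrier above the reactant at its lowest located minimum, in free energy (harmonic, 1 atm) at ωB97M-V/def2-TZVP//B3LYP-D3(BJ)/def2-SVP in the gas phase. Again we look at the geometry method. At B3LYP-D3(BJ)/def2-SVP in the gas phase, free energy (harmonic, 1 atm) in place of electronic energy moves the barrier, counted from the reactant at its lowest located minimum, by 0.8 kcal/mol: the two values count as about the same.

Now we treat the low modes after Grimme, at that same pressure. The entry becomes a 6.7 kcal/mol barrier above the reactant at its lowest located minimum, in free energy (low modes after Grimme, 1 atm) at ωB97M-V/def2-TZVP//B3LYP-D3(BJ)/def2-SVP in the gas phase.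

One choice remains on our board. The standard state of a free energy for dissolved species is the reference concentration to which each species is referred. Moving to that standard state, the harmonic free energy gives a 7.0 kcal/mol barrier above the reactant at its lowest located minimum, in free energy (harmonic, 1 M) at ωB97M-V/def2-TZVP//B3LYP-D3(BJ)/def2-SVP in the gas phase. With the low modes after Grimme at that same standard state, we write a 6.7 kcal/mol barrier above the reactant at its lowest located minimum, in free energy (low modes after Grimme, 1 M) at ωB97M-V/def2-TZVP//B3LYP-D3(BJ)/def2-SVP in the gas phase.

Where does the step lead? The step ends with a -59.6 kcal/mol reaction energy between the minima at the two ends of the path, in electronic energy at ωB97M-V/def2-TZVP//B3LYP-D3(BJ)/def2-SVP in the gas phase. The path also shows a -62.2 kcal/mol reaction energy between the minima at the two ends of the path, in electronic energy at B3LYP-D3(BJ)/def2-SVP in the gas phase.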